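`C1CCC([C@@H:4]([CH:2]=[CH2:8])[S:3][C:1]#[N:7])C1>>C1CCC(/[CH:4]=[CH:2]/[CH2:8][N:7]=[C:1]=[S:3])C1`

`COc1ccc([C@H:4]([CH:2]=[CH2:8])[S:3][C:1]#[N:7])cc1>>COc1ccc(/[CH:4]=[CH:2]/[CH2:8][N:7]=[C:1]=[S:3])cc1`

The two reactions drawn here belong to one class: read from left to right, each is a [3,3]-sigmatropic rearrangement of an allylic cyanate or thiocyanate to an isocyanate or isothiocyanate.

The two structures differ in a single group, the one on C4: a cyclopentyl group in the cyclopentyl member and a 4-methoxyphenyl group in the 4-methoxyphenyl member. The cyclopentyl group is a saturated ring of five carbon atoms, joined through one ring carbon. The 4-methoxyphenyl group is a benzene ring with a methoxy group on the carbon opposite the one attached to C4. In both reactants, C4 also carries one hydrogen, the sulfur S3 of a thiocyanate group and a vinyl group. The thiocyanate group runs from S3 through C1 to N7, and the vinyl group runs from C2 to the methylene end C8. In the same step of both reactions, the new bond N7-C8 forms and S3-C4 breaks. C1-S3 and C4-C2 each rise to a double bond, N7-C1 drops to a double bond, and C2-C8 drops to a single bond. S3, C1, N7, C8, C2 and C4 are the reacting atoms and form a ring of six atoms in the transition state. The varied group is attached directly to C4, an atom that loses a bond, and contributes no reacting atom of its own. Each product is an allylic isothiocyanate with a trans double bond, and the varied group stands on its alkene carbon C4.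

The energies in both media rest on the geometries optimised in the gas phase; two barriers that lie 1.0 kcal/mol or less apart count as too close to call; the numbers compared are electronic energies at B3LYP-D3(BJ)/def2-SVP; for either member a barrier is the height above the reactant at its lowest located minimum. For the cyclopentyl member the barrier in the gas phase is 16.3 kcal/mol, for the 4-methoxyphenyl member it is 11.0 kcal/mol; the gap is 5.3 kcal/mol, and the lower barrier is the 4-methoxyphenyl member's. In a conductor-like polarizable continuum model of toluene the barrier is 15.8 kcal/mol for the cyclopentyl member and 9.9 kcal/mol for the 4-methoxyphenyl member; the 4-methoxyphenyl member's is the lower by 5.9 kcal/mol. The barriers move by -0.5 kcal/mol for the cyclopentyl member and by -1.1 kcal/mol for the 4-methoxyphenyl member between the gas phase and the conductor-like model of toluene; with its sign, as the 4-methoxyphenyl member's barrier less the cyclopentyl member's, the gap reads -5.3 kcal/mol and then -5.9 kcal/mol: a move of 0.6 kcal/mol. Over 212 counted pairs, made of 155 reactions of this class, by size, the median move is 0.6 kcal/mol for a barrier and 0.4 kcal/mol for a gap, and eight gaps of ten move by 1.0 kcal/mol or less; the order that is called in the gas phase, in 144 pairs, stands in the conductor-like model of toluene in 140, is turned round in none and is too close to call in 4; this pair is among those counted. When a further pair of the class is taken up, carry the gap over from the gas phase to the conductor-like model of toluene unchanged and allow 1.0 kcal/mol, which covers eight cases of ten; the barriers themselves move somewhat further: 0.6 kcal/mol in the median against 0.4 kcal/mol, less than twice as far; none of these numbers says how accurate the continuum model is. This pair's gap moves by 0.6 kcal/mol, within the allowance of 1.0 kcal/mol; the order of the two holds, with the 4-methoxyphenyl member the lower in the gas phase as in the conductor-like model of toluene.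

How often such an estimate holds was counted on some computed cases of the class; for further cases it may hold less often.

With the geometries unchanged, a better level, ωB97M-V/def2-TZVP, gives gas-phase barriers of 24.8 kcal/mol for the cyclopentyl member and 21.9 kcal/mol for the 4-methoxyphenyl member.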